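`C/[N+:9]([CH2-:1])=[CH:4]\C.CS[C:6]#[C:3]C>>CS[C:6]1=[C:3](C)[C@@H:4](C)[N:9](C)[CH2:1]1`

`C[N+:9](=[CH2:4])[CH2-:1].CS[C:6]#[C:3]C>>CS[C:6]1=[C:3](C)[CH2:4][N:9](C)[CH2:1]1`

The pair shown is made of two reactions of a single class: from left to right as drawn, a 1,3-dipolar cycloaddition of an azomethine ylide to an alkyne each time.

Same in both: the alkyne on the left-hand side, `CS[C:6]#[C:3]C`, with a methylthio group on C6 and a methyl group on C3, and beside it an azomethine ylide with a methyl group on N9, formal negative charge on the C1 methylene end, formal positive charge on N9, and a double bond from N9 to C4. Each left-hand side is two molecules. Each right-hand side is one molecule, a five-membered ring of C1, N9, C4, C3 and C6 with no formal charges. Two bonds are new on the right-hand side: C4-C3 and C1-C6. C4-N9 drops to a single bond. The triple bond C3-C6 is drawn as a double bond on the right-hand side. The formal charges on C1 and N9 are gone.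

One group is changed, and it sits on C4, an atom whose bonds change. In the methyl member, `C/[N+:9]([CH2-:1])=[CH:4]\C`, C4 carries a methyl group and one hydrogen, on both sides; in its product, `CS[C:6]1=[C:3](C)[C@@H:4](C)[N:9](C)[CH2:1]1`, C4 is drawn as a stereocentre. In the hydrogen member, `C[N+:9](=[CH2:4])[CH2-:1]`, a hydrogen stands in that place, so C4 is a methylene carbon on both sides, as in `CS[C:6]1=[C:3](C)[CH2:4][N:9](C)[CH2:1]1`.

A difference of 1.0 kcal/mol or less is too close to call; above that, the lower reaction energy is the more negative or less positive one; structures are not part of the comparison: reactants and products are those of B3LYP-D3(BJ)/def2-SVP, and so are the harmonic frequencies; the level B3LYP-D3(BJ)/def2-SVP and the gas phase are common to the four reaction energies; either member's reaction energy is a difference between the separate, relaxed molecules of the two sides: right-hand side less left-hand side; the conditions behind a free energy are an ideal gas at 1 atm for each molecule, and 298.15 K; where two molecules become one, the free motion of two is traded for vibration in one, and the entropy so lost puts the reaction energy in free energy above the electronic one. In electronic energy the reaction energy of the methyl member is -88.8 kcal/mol and that of the hydrogen member -85.5 kcal/mol: a difference of 3.3 kcal/mol, and the methyl member lies lower. In free energy the methyl member shows a reaction energy of -68.1 kcal/mol, the hydrogen member one of -65.4 kcal/mol; the difference comes to 2.7 kcal/mol, and the lower value belongs to the methyl member. Subtracting the methyl member's reaction energy from the hydrogen member's gives the energy of a formal exchange: the hydrogen member's reaction forwards, the methyl member's backwards. From electronic energy to free energy, +20.7 kcal/mol is the shift of the methyl member's reaction energy and +20.1 kcal/mol that of the hydrogen member's; with its sign, the difference is +3.3 kcal/mol before and +2.7 kcal/mol after the change, 0.6 kcal/mol apart. For this class the count runs over 545 pairs, which draw on 374 reactions: signs aside, the median is 17.7 kcal/mol for a reaction energy's shift and 0.7 kcal/mol for a difference's change, and 1.6 kcal/mol bounds the change in eight pairs out of ten; ranking is possible in electronic energy for 468 pairs: in free energy the ranking comes out the same in 429, opposite in none, too close to call in 39; this pair is part of that count. On a further pair from this class, the difference in free energy can be put equal to the one in electronic energy, a rule that is off by 1.6 kcal/mol or less eight times out of ten; the lower member stays the lower in 429 of 468 pairs that can be ranked; for a single reaction energy the median shift is 17.7 kcal/mol, two times the difference's 0.7 kcal/mol or more; the accuracy of the harmonic treatment is not what these counts test. Held against that rule, this pair's difference changes by 0.6 kcal/mol, within the rule's 1.6 kcal/mol; the methyl member stays the lower member, in electronic energy and in free energy.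

How often such an estimate holds was counted on some computed cases of the class; for further cases it may hold less often.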